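`COC(=O)[C:3]1=[CH:1][CH:4]=[CH:9][CH2:7][S:8]1>>COC(=O)[C:3](/[CH:1]=[CH:4]\[CH:9]=[CH2:7])=[S:8]`

`COc1cccc([C:3]2=[CH:1][CH:4]=[CH:9][CH2:7][S:8]2)c1>>COc1cccc([C:3](/[CH:1]=[CH:4]\[CH:9]=[CH2:7])=[S:8])c1`

The two reactions shown share their class: either one, taken from left to right as drawn, is a six-electron ring opening of a 2H-thiopyran, in which the bond from sulfur to the saturated ring carbon breaks, to an open-chain thiocarbonyl compound with a cis middle double bond.

One swap between the two structures: the group on C3, methoxycarbonyl in the methoxycarbonyl member and 3-methoxyphenyl in the 3-methoxyphenyl member. Left-hand side of each reaction: a six-membered ring of S8, C3, C1, C4, C9 and C7, whose two double bonds are C3-C1 and C4-C9, with C7 as the methylene carbon bonded to S8. Right-hand side: an open chain with S8 at one end and C7, now a methylene end, at the other. The bond changes are the same for both members. S8-C7 breaks. C3-C1 and C4-C9 each drop to a single bond. The right-hand side has three double bonds that the left-hand side lacks: S8-C3, C4-C1 and C7-C9. Now the group. It stands directly on C3, an atom whose bonds change, on both sides of both reactions. On the left, C3 is the ring carbon bonded to S8; on the right, it is the thiocarbonyl carbon. The methoxycarbonyl member joins C3 through its carbonyl carbon, and the 3-methoxyphenyl member joins it through a phenyl ring carbon, with the methoxy group further off on the meta carbon of that ring.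

Reactants and products keep their gas-phase structures, and the solvent model is applied to these in a single-point calculation; which member has the lower, that is the more negative, reaction energy is said only for differences above 1.0 kcal/mol; one definition serves both members: right-hand side less left-hand side, taken between the reactant and the product, each at its lowest located minimum; only the medium changes; the reaction energies stay electronic and at B3LYP-D3(BJ)/def2-SVP.

The reaction energies in the gas phase are 19.2 kcal/mol (the methoxycarbonyl member) and 15.2 kcal/mol (the 3-methoxyphenyl member); the 3-methoxyphenyl member's reaction energy is the lower of the two, by 4.0 kcal/mol.

The methoxycarbonyl member has a reaction energy of 19.3 kcal/mol in a conductor-like polarizable continuum model of acetonitrile, the 3-methoxyphenyl member one of 14.7 kcal/mol; the two differ by 4.6 kcal/mol, with the 3-methoxyphenyl member the lower.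

The 3-methoxyphenyl member's reaction energy less the methoxycarbonyl member's equals the energy of an exchange on paper, in which the 3-methoxyphenyl member's reaction runs forwards and the methoxycarbonyl member's backwards.

From the gas phase to the conductor-like model of acetonitrile, +0.1 kcal/mol is the shift of the methoxycarbonyl member's reaction energy and -0.5 kcal/mol that of the 3-methoxyphenyl member's: the difference goes from -4.0 kcal/mol to -4.6 kcal/mol, a change of 0.6 kcal/mol.

From 205 reactions of this class 222 pairs were formed and counted: signs aside, the median is 1.5 kcal/mol for a reaction energy's shift and 0.6 kcal/mol for a difference's change, and 1.3 kcal/mol bounds the change in eight pairs out of ten; for the 181 pairs that can be ranked in the gas phase, the ranking in the conductor-like model of acetonitrile is the same in 173, reversed in none and too close to call in 8; this pair was itself counted.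

On a further pair from this class, the difference in the gas phase is kept as the estimate in the conductor-like model of acetonitrile, with 1.3 kcal/mol either way covering eight cases out of ten; the ranking is kept in 173 of 181 ranked pairs; single reaction energies are shifted at least twice as much, 1.5 kcal/mol against 0.6 kcal/mol in the median; what is measured is the change of medium, not the error of the continuum model.

Held against that rule, this pair's difference changes by 0.6 kcal/mol, within the rule's 1.3 kcal/mol; the ranking is the same both times: the 3-methoxyphenyl member lies lower in the gas phase and in the conductor-like model of acetonitrile.

How often such an estimate holds was counted on some computed cases of the class; for further cases it may hold less often.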